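The bonds that have to be made and broken are read from the labelled reaction `COC(=O)[C:1]1=[C:2](OC(C)=O)[N:6](C)[C:4](=[O:10])[C:9]1=[O:8]>>COC(=O)[C:1](/[C:2](OC(C)=O)=[N:6]/C)=[C:9]=[O:8].[C-:4]#[O+:10]`. The step drawn here, read from left to right, is a loss of carbon monoxide from a pyrrole-2,3-dione to an imidoylketene. The reactant holds a five-membered ring of C1, C2, N6, C4 and C9, with one nitrogen and four carbons. N6 carries a methyl group and is bonded to C2 and C4. C4 is a carbonyl carbon, doubly bonded to O10, and it is joined to a neighbouring carbonyl carbon, C9, which is doubly bonded to O8. C9 is also bonded to C1, and C1 and C2 share the one carbon-carbon double bond of the ring. C1 bears a methyl ester group, and C2 bears an acetoxy group, attached through its oxygen. Two bonds break in this step, N6-C4 and C4-C9. Both belong to C4, so the ring opens and C4 departs with O10 as carbon monoxide, in which C4-O10 rises to a triple bond. No new bond joins two atoms that were unbonded in the reactant: the remaining changes are changes of order between atoms already bonded. In the open-chain product, N6-C2 rises to a double bond, C9-C1 rises to a double bond and C1-C2 drops to a single bond. C2 now carries the acetoxy group and a carbon-nitrogen double bond to the methyl-bearing N6, while C1 carries the ester group and the ketene unit that ends in C9 and O8. Gas phase, electronic energies, barriers from the reactant at its lowest located minimum; the geometries come from B3LYP-D3(BJ)/def2-SVP. The barrier of this step: 42.4 kcal/mol at B3LYP-D3(BJ)/def2-SVP; 37.8 kcal/mol at B3LYP-D3(BJ)/def2-TZVP; the move, -4.6 kcal/mol. Over 125 steps of the class, computed alike, that change has a median of -5.1 kcal/mol; its middle eight tenths run from -5.6 kcal/mol to -4.6 kcal/mol: this step lies at the upper edge of that span. Add the class's median to a barrier at B3LYP-D3(BJ)/def2-SVP: in eight of ten or more of these steps the sum lay within 0.5 kcal/mol of the barrier at B3LYP-D3(BJ)/def2-TZVP; on a next step of the class allow for as much. On this step itself 42.4 kcal/mol with the median added gives 37.3 kcal/mol, 0.5 kcal/mol from the 37.8 kcal/mol at B3LYP-D3(BJ)/def2-TZVP: within that allowance; taken as it is, the barrier at B3LYP-D3(BJ)/def2-SVP misses that at B3LYP-D3(BJ)/def2-TZVP by 4.6 kcal/mol; this step is itself among the 125 steps counted.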